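In `C[S:3]C(F)(F)F.FC(F)(F)c1cccc([C:5](=[O:6])[O:2][OH:4])c1>>C[S@@:3](C(F)(F)F)=[O:4].FC(F)(F)c1cccc([C:5]([OH:6])=[O:2])c1`, the bonds S3-O4 and H4-O6 have to be made, and the bonds O4-H4 and O4-O2 have to be broken. As drawn, from left to right, this step is an oxidation of a sulfide or thiophene at sulfur by a peracid. Take the two partners one at a time. In `C[S:3]C(F)(F)F`, S3 carries a methyl group and a trifluoromethyl group, two carbon neighbours and nothing else. In `[O:6]=[C:5]([O:2][OH:4])c1cccc(C(F)(F)F)c1`, a six-membered benzene ring bears a trifluoromethyl group and the peracid group, where C5 holds O6 as its carbonyl oxygen and O2 as its single-bonded oxygen; O2 is joined to O4, and O4 carries H4. Two atoms therefore change partners: O4 passes to S3, and H4 passes to O6. On the acid side, O2-C5 rises to a double bond and C5-O6 drops to a single bond, as the drawn `O=C(O)c1cccc(C(F)(F)F)c1` has them. In `C[S@:3](=[O:4])C(F)(F)F`, S3 has O4 as a third neighbour.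

The saddle point of this step and the minima on both sides were optimised at B3LYP-D3(BJ)/def2-SVP, and every other level in this account is a single point on those geometries. What does the saddle point cost, counted from the separated molecules? How far does that number differ from level to level? And what reaction energy does each level give?

The level is B3LYP-D3(BJ)/def2-SVP in the gas phase and the energies are given in electronic energy, unless something else is named; a barrier is counted from the separated molecules. The calculation gives a barrier of 10.7 kcal/mol in electronic energy above the separated molecules at B3LYP-D3(BJ)/def2-SVP in the gas phase. Across the whole step it arrives at a -24.8 kcal/mol reaction energy in electronic energy between the separate, relaxed molecules of the two sides at B3LYP-D3(BJ)/def2-SVP in the gas phase.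

The single points come one basis set at a time. The first of them returns a barrier of 10.3 kcal/mol in electronic energy above the separated molecules at B3LYP-D3(BJ)/6-31G(d)//B3LYP-D3(BJ)/def2-SVP in the gas phase. Set against B3LYP-D3(BJ)/def2-SVP, B3LYP-D3(BJ)/6-31G(d)//B3LYP-D3(BJ)/def2-SVP moves the barrier, counted from the separated molecules, by 0.4 kcal/mol, which counts as about the same, both in electronic energy in the gas phase. For the step as a whole, the same single point yields a -26.6 kcal/mol reaction energy in electronic energy between the separate, relaxed molecules of the two sides at B3LYP-D3(BJ)/6-31G(d)//B3LYP-D3(BJ)/def2-SVP in the gas phase.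

The second single point brings a barrier of 10.5 kcal/mol in electronic energy above the separated molecules at B3LYP-D3(BJ)/def2-TZVP//B3LYP-D3(BJ)/def2-SVP in the gas phase. Set against B3LYP-D3(BJ)/def2-SVP, B3LYP-D3(BJ)/def2-TZVP//B3LYP-D3(BJ)/def2-SVP moves the barrier, counted from the separated molecules, by 0.3 kcal/mol, which counts as about the same, both in electronic energy in the gas phase. For the step as a whole, this last single point yields a -39.8 kcal/mol reaction energy in electronic energy between the separate, relaxed molecules of the two sides at B3LYP-D3(BJ)/def2-TZVP//B3LYP-D3(BJ)/def2-SVP in the gas phase.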